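Let us put the step on the board: `CC(C)[CH:5](C(C)C)[S:3][S@:4](C)=[O:2]>>CC(C)[C:5](C(C)C)=[S:3].C[S:4][OH:2]`. H5-O2 has to form, while H5-C5 and S3-S4 have to break. Reading the drawing, C5-S3 rises to a double bond and S4-O2 drops to a single bond. H5 travels from C5 to O2, and the atoms H5, C5, S3, S4 and O2 make up a ring of five atoms at the transition state.

As drawn, from left to right, this step is a syn elimination of a thiosulfinate over five centres, giving a thiocarbonyl compound and a sulfenic acid.

Now the questions for this morning. How high does this one saddle point stand above the reactant? And when somebody says "the barrier", which kind of energy, which method and which medium are we talking about?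

We begin by fixing our convention: what follows is electronic energy at ωB97M-V/def2-TZVP on geometries from B3LYP-D3(BJ)/def2-SVP in the gas phase wherever nothing else is named, with each barrier counted from the reactant at its lowest located minimum. On that footing the calculation gives a barrier of 28.3 kcal/mol in electronic energy above the reactant at its lowest located minimum at ωB97M-V/def2-TZVP//B3LYP-D3(BJ)/def2-SVP in the gas phase.

Let us walk through the kinds of energy, starting from that bare electronic value. With zero-point energy included, the step has a barrier of 24.7 kcal/mol in electronic energy with zero-point energy above the reactant at its lowest located minimum at ωB97M-V/def2-TZVP//B3LYP-D3(BJ)/def2-SVP in the gas phase. Alongside it we can write the shift for the same correction: going from electronic energy to electronic energy with zero-point energy at B3LYP-D3(BJ)/def2-SVP in the gas phase lowers the barrier, counted from the reactant at its lowest located minimum, by 3.6 kcal/mol.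

Enthalpy is next on the board. The enthalpy of activation is the difference in enthalpy between the saddle point and the reactant, which is the electronic energy difference with zero-point and thermal energy included. Here we find a barrier of 24.5 kcal/mol in enthalpy above the reactant at its lowest located minimum at ωB97M-V/def2-TZVP//B3LYP-D3(BJ)/def2-SVP in the gas phase. The matching shift reads across like this: going from electronic energy to enthalpy at B3LYP-D3(BJ)/def2-SVP in the gas phase lowers the barrier, counted from the reactant at its lowest located minimum, by 3.8 kcal/mol.

Then comes free energy, where the step has a barrier of 24.9 kcal/mol in free energy (harmonic, 1 atm) above the reactant at its lowest located minimum at ωB97M-V/def2-TZVP//B3LYP-D3(BJ)/def2-SVP in the gas phase. As a shift, going from electronic energy to free energy (harmonic, 1 atm) at B3LYP-D3(BJ)/def2-SVP in the gas phase lowers the barrier, counted from the reactant at its lowest located minimum, by 3.4 kcal/mol. Giving the low modes their own treatment, we write a barrier of 24.7 kcal/mol in free energy (low modes after Grimme, 1 atm) above the reactant at its lowest located minimum at ωB97M-V/def2-TZVP//B3LYP-D3(BJ)/def2-SVP in the gas phase. Now we change the standard state. The harmonic treatment then yields a barrier of 24.9 kcal/mol in free energy (harmonic, 1 M) above the reactant at its lowest located minimum at ωB97M-V/def2-TZVP//B3LYP-D3(BJ)/def2-SVP in the gas phase. The low-mode treatment yields a barrier of 24.7 kcal/mol in free energy (low modes after Grimme, 1 M) above the reactant at its lowest located minimum at ωB97M-V/def2-TZVP//B3LYP-D3(BJ)/def2-SVP in the gas phase.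

Back to electronic energy, and let us keep the geometries while we change the method. On the geometries optimised at B3LYP-D3(BJ)/def2-SVP, the saddle point's and those of the minima on both sides, the barrier in electronic energy above the reactant at its lowest located minimum in the gas phase comes to 16.6 kcal/mol at B3LYP-D3(BJ)/def2-SVP, 26.1 kcal/mol at M06-2X/def2-TZVP, 25.2 kcal/mol at PBE0-D3(BJ)/def2-TZVP, 28.6 kcal/mol at ωB97X-D/def2-TZVP and 28.3 kcal/mol at ωB97M-V/def2-TZVP. Taking these one at a time, set against B3LYP-D3(BJ)/def2-SVP, M06-2X/def2-TZVP//B3LYP-D3(BJ)/def2-SVP raises the barrier, counted from the reactant at its lowest located minimum, by 9.5 kcal/mol, both in electronic energy in the gas phase. Next on the board, set against B3LYP-D3(BJ)/def2-SVP, PBE0-D3(BJ)/def2-TZVP//B3LYP-D3(BJ)/def2-SVP raises the barrier, counted from the reactant at its lowest located minimum, by 8.6 kcal/mol, both in electronic energy in the gas phase. And for the remaining one, set against B3LYP-D3(BJ)/def2-SVP, ωB97X-D/def2-TZVP//B3LYP-D3(BJ)/def2-SVP raises the barrier, counted from the reactant at its lowest located minimum, by 12.0 kcal/mol, both in electronic energy in the gas phase.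

What happens when we surround the step with a continuum? For the first solvent, going from the gas phase to a conductor-like polarizable continuum model of acetonitrile at B3LYP-D3(BJ)/def2-SVP, in electronic energy, raises the barrier, counted from the reactant at its lowest located minimum, by 1.2 kcal/mol. With its second model, going from the gas phase to the SMD (solvation model based on density) continuum model of acetonitrile at B3LYP-D3(BJ)/def2-SVP, in electronic energy, moves the barrier, counted from the reactant at its lowest located minimum, by 0.7 kcal/mol, which counts as about the same. We turn to the other solvent, where going from the gas phase to a conductor-like polarizable continuum model of toluene at B3LYP-D3(BJ)/def2-SVP, in electronic energy, moves the barrier, counted from the reactant at its lowest located minimum, by 0.7 kcal/mol, which counts as about the same. Its second model completes the set: going from the gas phase to the SMD (solvation model based on density) continuum model of toluene at B3LYP-D3(BJ)/def2-SVP, in electronic energy, moves the barrier, counted from the reactant at its lowest located minimum, by 0.3 kcal/mol, which counts as about the same.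

Where does the step lead? The step has a 3.0 kcal/mol reaction energy in electronic energy between the minima at the two ends of the path at B3LYP-D3(BJ)/def2-SVP in the gas phase. The same step shows a 10.5 kcal/mol reaction energy in electronic energy between the minima at the two ends of the path at ωB97M-V/def2-TZVP//B3LYP-D3(BJ)/def2-SVP in the gas phase.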